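`F[C:8]([CH:1]=[CH2:2])=[CH2:4].c1csc([CH:3]=[O:7])c1`

Two bonds have to be made in this step: C2-C3 forms between the terminal methylene carbon of the vinyl group and the aldehyde carbon, and C4-O7 forms between the other methylene end and the carbonyl oxygen. No bond is broken outright. Within `[CH2:2]=[CH:1][C:8](=[CH2:4])F`, C2-C1 drops to a single bond, C8-C4 drops to a single bond, and C1-C8 rises to a double bond; within `[O:7]=[CH:3]c1cccs1`, C3-O7 drops to a single bond. The fluorine stays on C8 and the thiophene ring stays on C3, giving `FC1=CC[C@H](c2cccs2)OC1`, whose new ring holds five carbons and one oxygen as drawn. At the saddle point the reacting atoms form a ring of six atoms, and the arrangement located is the exo one.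

The saddle point and the minima on both sides of it were optimised at B3LYP-D3(BJ)/def2-SVP; the two further levels considered are single points on those geometries. What this case can show is limited to the following. By how much does the barrier differ when the energy is re-evaluated at each of the other two levels? And what barrier does each level then assign?

A convention is needed at this point: the level is B3LYP-D3(BJ)/def2-SVP in the gas phase and the energies are given in electronic energy, unless something else is named; a barrier is counted from the separated molecules.

The shifts come before the barriers. With the same density functional method retained, in electronic energy in the gas phase, the change from B3LYP-D3(BJ)/def2-SVP to B3LYP-D3(BJ)/def2-TZVP//B3LYP-D3(BJ)/def2-SVP raises the barrier, counted from the separated molecules, by 3.7 kcal/mol. For the remaining level, in electronic energy in the gas phase, the change from B3LYP-D3(BJ)/def2-SVP to M06-2X/6-311+G(d,p)//B3LYP-D3(BJ)/def2-SVP raises the barrier, counted from the separated molecules, by 3.7 kcal/mol.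

As for the barriers themselves, in the same order of levels, on the geometries optimised at B3LYP-D3(BJ)/def2-SVP, the saddle point's and those of the minima on both sides, the barrier in electronic energy above the separated molecules in the gas phase comes to 26.5 kcal/mol at B3LYP-D3(BJ)/def2-SVP, 30.1 kcal/mol at B3LYP-D3(BJ)/def2-TZVP and 30.1 kcal/mol at M06-2X/6-311+G(d,p).

The energy of the step as a whole forms a separate question. The calculation assigns to ring formation a -19.2 kcal/mol reaction energy in electronic energy between the separate, relaxed molecules of the two sides at B3LYP-D3(BJ)/def2-SVP in the gas phase. The first single point yields a -12.7 kcal/mol reaction energy in electronic energy between the separate, relaxed molecules of the two sides at B3LYP-D3(BJ)/def2-TZVP//B3LYP-D3(BJ)/def2-SVP in the gas phase. The second single point yields a -22.2 kcal/mol reaction energy in electronic energy between the separate, relaxed molecules of the two sides at M06-2X/6-311+G(d,p)//B3LYP-D3(BJ)/def2-SVP in the gas phase.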